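`C[N:2]=[N+:5]=[N-:3].Fc1cc(F)cc(C[C:9]#[CH:6])c1`

You have two bonds to make in this step, N2-C9 and N3-C6, and you can read both off the reaction as drawn: `C[N:2]=[N+:5]=[N-:3].Fc1cc(F)cc(C[C:9]#[CH:6])c1>>C[n:2]1[n:5][n:3][cH:6][c:9]1Cc1cc(F)cc(F)c1`. As drawn, from left to right, this step is a 1,3-dipolar cycloaddition of an azide to an alkyne.

What are the two molecules? On the left stands `C[N:2]=[N+:5]=[N-:3]`, methyl azide, a chain of three nitrogens: N2 carries the methyl group, N5 in the middle has the formal positive charge, and N3 at the end has the formal negative charge. Beside it stands `[CH:6]#[C:9]Cc1cc(F)cc(F)c1`, a terminal alkyne. Its triple bond joins C6, which carries a hydrogen, to C9, which carries a methylene group. That methylene group is attached to a benzene ring with two fluorine atoms, each meta to the methylene carbon.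

Which end of the azide meets which end of the alkyne? As drawn, N2, the nitrogen with the methyl group, forms its new bond to C9, the alkyne carbon with the methylene group, and N3 forms its new bond to C6, the carbon with the hydrogen. And what has to break? No pair of atoms comes apart. N2-N5 drops to a single bond, and C9-C6, triple on the left, stands as a ring bond on the right. The product, `Cn1nncc1Cc1cc(F)cc(F)c1`, is a triazole, a ring of five atoms, three of them nitrogen and two carbon.

The barriers told here are electronic energies, all at B3LYP-D3(BJ)/def2-SVP; nothing was optimised in a solvent model: the gas-phase geometries are kept, and the energy in such a model is computed on them as they are; as its zero a barrier has the separated molecules. For this step a barrier of 14.3 kcal/mol in a conductor-like polarizable continuum model of acetonitrile stands beside one of 13.3 kcal/mol in the SMD (solvation model based on density) continuum model of acetonitrile, and the shift is -1.0 kcal/mol. Looking at all 465 counted steps of this class, a median shift of -1.1 kcal/mol is found, and a span of -1.3 kcal/mol to -0.8 kcal/mol for eight of ten; this step, itself counted, lies within that span. For a further step that belongs to this class, the class's rule gives that step's barrier in the SMD model of acetonitrile as the one in the conductor-like model of acetonitrile less 1.1 kcal/mol, plus or minus 0.3 kcal/mol, the farthest that the span runs from its median; the margin tells how well the one model's barrier can stand in for the other's, nothing on either model's accuracy. On the present step 14.3 kcal/mol less 1.1 kcal/mol comes out at 13.2 kcal/mol; the barrier computed in the SMD model of acetonitrile is 13.3 kcal/mol; the two lie 0.1 kcal/mol apart, inside the margin; without the 1.1 kcal/mol of the rule the gap is 1.0 kcal/mol.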